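`c1cc([C:5](/[CH:2]=[CH:1]\[CH:7]=[CH2:8])=[CH2:4])ccn1`

Both reactants are open trienes whose reacting chain runs C4, C5, C2, C1, C7, C8, and they differ in one group only: `[CH2:8]=[CH:7]/[CH:1]=[CH:2]\[C:5](=[CH2:4])c1ccncc1` carries a 4-pyridyl group on C5, and `[CH2:8]=[CH:7]/[CH:1]=[CH:2]\[C:5](=[CH2:4])Oc1ccccc1` carries a phenoxy group on the same atom. As drawn, each reactant has three double bonds in this chain, C5-C4, C1-C2 and C8-C7. The ring closes as C8-C4 forms. C8-C7, C1-C2 and C5-C4 drop to a single bond, while C7-C1 and C2-C5 rise to a double bond. The varied group therefore stands on an atom that gains no new bond as drawn, next to C4, one end of the new bond.

From these structures the forecaster reasoned that the group could act only through its electronic push or pull on the triene. The forecaster expected the flat 4-pyridyl ring to conjugate with the double bond between C4 and C5, lowering the energy of the reactant. The ring would have to twist at the transition state and should lose some of that stabilization. For the phenoxy group the forecaster expected the oxygen lone pair to push electron density into the triene and to feed the cyclic delocalization developing at the transition state. The forecaster judged that this reactant would gain little from conjugation with oxygen. The forecaster concluded that the phenoxy member would have the lower barrier, and it guessed a size for the gap between the two.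

Unless something else is named, an energy here is an electronic energy at ωB97M-V/def2-TZVP on geometries from B3LYP-D3(BJ)/def2-SVP in the gas phase, and a barrier is counted from the reactant at its lowest located minimum. On the direction of the effect, the blind forecast that the phenoxy member would have the lower barrier does not hold: the barrier in electronic energy above the reactant at its lowest located minimum at ωB97M-V/def2-TZVP//B3LYP-D3(BJ)/def2-SVP in the gas phase for the 4-pyridyl member, 27.0 kcal/mol, is lower than that for the phenoxy member, 29.3 kcal/mol. The blind forecast of 2.0 kcal/mol for the gap by which the phenoxy member would lie below the other, both barriers taken in electronic energy above the reactant at its lowest located minimum at ωB97M-V/def2-TZVP//B3LYP-D3(BJ)/def2-SVP in the gas phase, came out 4.3 kcal/mol too large. With the 4-pyridyl group on C5 in place of the phenoxy group, the barrier in electronic energy above the reactant at its lowest located minimum at ωB97M-V/def2-TZVP//B3LYP-D3(BJ)/def2-SVP in the gas phase of the 4-pyridyl member lies 2.3 kcal/mol below that of the phenoxy member.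

What do the two transition states show? The bond to ask about is C8-C4, which ends at the neighbour of the atom carrying the varied group. Bond orders are Wiberg bond orders in the IAO basis, at B3LYP-D3(BJ)/def2-SVP. The share of its change in bond order that C8-C4 has made at the transition state of the phenoxy member, 41%, and that at the transition state of the 4-pyridyl member, 41%, are about the same. As for the place of the saddle point along the path, the transition state is central in both members.

The step ends at the closed rings `C1=CCCC(c2ccncc2)=C1` and `C1=CCCC(Oc2ccccc2)=C1`, and the reaction energy in electronic energy between the separate, relaxed molecules of the two sides at ωB97M-V/def2-TZVP//B3LYP-D3(BJ)/def2-SVP in the gas phase for the 4-pyridyl member, -23.0 kcal/mol, is lower than that for the phenoxy member, -21.7 kcal/mol. Taken at the level of the geometries themselves, the barrier in electronic energy above the reactant at its lowest located minimum at B3LYP-D3(BJ)/def2-SVP in the gas phase for the phenoxy member, 26.9 kcal/mol, is higher than that for the 4-pyridyl member, 23.9 kcal/mol.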